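In the reaction as drawn, `COC(OC)[C@@:1]1(C)[CH2:8][O:3][C:7]1=O>>COC(OC)[C:1](C)=[CH2:8].O=[C:7]=[O:3]`, C1 bears a methyl group and a dimethoxymethyl group, whose two methoxy groups stand on the carbon next to C1, while C8 is a methylene carbon and C7 is a carbonyl carbon. The step drawn here, read from left to right, is a loss of carbon dioxide from a beta-lactone ([2+2] cycloreversion to an alkene). The reactant has a four-membered ring that runs from C1 to C8, on to O3, on to C7 and back to C1, with O3 as the ring oxygen of a cyclic ester. C1 carries the one stereocentre drawn in the reactant, and the alkene product has none. Two ring bonds are drawn as broken, on opposite sides of the ring and with no atom in common: C1-C7 breaks, and C8-O3 breaks. The other two ring bonds change as well: C1-C8 rises to a double bond, and O3-C7 rises to a double bond. The products are two separate molecules, an alkene with C8 as its methylene end, and carbon dioxide, in which C7 is bonded to O3 and to the former carbonyl oxygen. A solvent model enters by single points alone, on the geometries optimised in the gas phase; one level serves throughout, B3LYP-D3(BJ)/def2-SVP, and the energies are electronic; every barrier is taken from the reactant at its lowest located minimum. For this step the calculation gives a barrier of 38.7 kcal/mol in the gas phase and of 37.8 kcal/mol in a conductor-like polarizable continuum model of toluene; the shift with the change of medium is -0.9 kcal/mol. In the class as counted, 172 steps, the same change of medium shifts the barrier by -2.1 kcal/mol in the median, and by -3.5 kcal/mol to -0.3 kcal/mol in eight of ten; this step belongs to those counted and lies within that span. When a further step of the class is taken up, the barrier in the conductor-like model of toluene is estimated as the one in the gas phase less 2.1 kcal/mol, the margin being 1.8 kcal/mol, the span's greatest distance from the median; no error of a continuum model is in that margin, only the spread of the shift; more than half of the median shift is margin here (1.8 kcal/mol of 2.1 kcal/mol): the direction carries to a further step, the size much less so. Taking this step as the case, 38.7 kcal/mol less 2.1 kcal/mol is 36.6 kcal/mol; in the conductor-like model of toluene the calculation finds 37.8 kcal/mol, and that leaves 1.2 kcal/mol, inside the margin; without the 2.1 kcal/mol of the rule the gap is 0.9 kcal/mol, the smaller of the two: here the 2.1 kcal/mol takes the estimate further off.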